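`CC(C)C=[C:3]=[O:5].O=[C:4]=[CH:9]C(F)(F)F`

An isopropyl group sits one carbon away from C3, on the carbon joined to C3 by a double bond, while a trifluoromethyl group stands directly on C9, which also carries one hydrogen. C3 is the central carbon of the ketene `CC(C)C=[C:3]=[O:5]`, with a double bond to O5 on one side and a double bond to the isopropyl-bearing carbon on the other. C4 is the central carbon of the ketene `O=[C:4]=[CH:9]C(F)(F)F`, with a double bond to an unlabelled oxygen on one side and a double bond to C9 on the other. The isopropyl ketene takes part through C3 and O5, and the trifluoromethyl ketene through C4 and C9. The whole change is written `CC(C)C=[C:3]=[O:5].O=[C:4]=[CH:9]C(F)(F)F>>CC(C)/C=[C:3]1/[O:5][C:4](=O)[C@@H:9]1C(F)(F)F`. C9-C3 forms as a new bond, joining the carbon that bears the trifluoromethyl group to the central carbon of the isopropyl ketene. C4-O5 forms as a new bond between the central carbon of the trifluoromethyl ketene and the oxygen of the isopropyl ketene. C9-C4 drops to a single bond, and C3-O5 drops to a single bond. The product `CC(C)/C=[C:3]1/[O:5][C:4](=O)[C@@H:9]1C(F)(F)F` contains a four-membered ring. That ring runs from C3 through O5, C4 and C9 back to C3, with O5 between the two former central carbons. The isopropyl group ends up outside the ring, on the carbon still joined by a double bond to C3. C4 keeps its unlabelled oxygen as a carbonyl oxygen outside the ring. The trifluoromethyl group ends up on the ring itself, on C9, which keeps its hydrogen.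

As drawn, this reaction is a [2+2] cycloaddition of two ketenes to a 4-alkylidene beta-lactone (the diketene type); a card of that class is counted over 35 such reactions that we have computed ourselves, each with a path that joins its two ends; all of them pair two monosubstituted ketenes, have an acceptor group, an alkyl group or a group bound through O, N, S or Se as their varied group, and have 11 to 14 non-hydrogen atoms in all. Energies are electronic energies at ωB97M-V/def2-TZVP//B3LYP-D3(BJ)/def2-SVP in the gas phase; a barrier counts from the separated molecules. The card's median barrier is 18.5 kcal/mol, and eight of ten of its barriers lie between 11.2 kcal/mol and 25.5 kcal/mol. Tried on its own members, each left out in turn, the median of the others misses the calculated barrier by 4.8 kcal/mol on the mean; 26% of these estimates lie within two kcal/mol. Made without this reaction, the estimate is 18.4 kcal/mol. Calculated, the barrier is 31.3 kcal/mol. Among the card's barriers this one lies over the upper end of the span that holds eight of ten. The estimate is 12.9 kcal/mol too low; this miss is larger than the card's mean error, 4.8 kcal/mol. At the saddle point, C9-C3: between 1.63 Å and 1.89 Å in eight of ten of the card's reactions, 1.72 Å by the card's estimate, 1.65 Å in the calculation; C4-O5: between 2.35 Å and 2.48 Å in eight of ten of the card's reactions, 2.41 Å by the card's estimate, 2.42 Å in the calculation. By how far its bonds have changed, this is a central transition state.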